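Which bonds change in the step `CO[c:8]1[n:5][n:11][cH:3][n:6][n:9]1.[CH:4]#[CH:2]>>CO[C@:8]12[N:5]=[N:11][C@H:3]([N:6]=[N:9]1)[CH:2]=[CH:4]2`, and how high is its barrier?

The six-membered ring carries a methoxy group on C8, attached through its oxygen, and a hydrogen on C3, while each of the alkyne carbons C4 and C2 bears one hydrogen. As drawn, from left to right, this step is a Diels-Alder reaction of an azine with an alkyne. Round the ring the atoms run C8, N5, N11, C3, N6, N9, four nitrogens and two carbons, and the path from C8 to C3 passes two nitrogens on either side. C4 and C2 are joined by a triple bond.

Two bonds form, C8-C4 and C3-C2, and each links a ring carbon to an alkyne carbon. C8-N5 drops to a single bond, and C8-N9 drops to a single bond. On the other ring carbon, N11-C3 drops to a single bond, and N6-C3 drops to a single bond. N5-N11 rises to a double bond, N9-N6 rises to a double bond, and C4-C2 is a double bond in the product. The product is bicyclic, with C8 and C3 as bridgeheads joined by three bridges of two atoms each. C8 now bears four single bonds, to oxygen, N5, N9 and C4, and C3 bears four single bonds, to hydrogen, N11, N6 and C2.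

The two barriers told here count from the separated molecules; in this class two molecules meet at the saddle point; all at B3LYP-D3(BJ)/def2-SVP, geometries and harmonic frequencies too, as ideal gases at 298.15 K and 1 atm each. From electronic to Gibbs free energy a barrier adds three changes: zero-point energy, thermal enthalpy, and entropy times minus the temperature. This step's correction, +11.8 kcal/mol, is the barrier in free energy, 28.0 kcal/mol, less the electronic barrier, 16.2 kcal/mol. The entropy term alone comes to +11.9 kcal/mol: at the saddle point two molecules move as one unit, and free motion has turned into vibration. Four in five corrections among 182 counted steps of this class fall between +12.5 kcal/mol and +16.4 kcal/mol; the median is +14.5 kcal/mol; the step told here lies under that range. The electronic barrier of a further step, raised by 14.5 kcal/mol, estimates the barrier in free energy; the margin, 2.0 kcal/mol, was enough for at least four in five counted steps. The rule's answer for this step is 30.7 kcal/mol, the calculated barrier 28.0 kcal/mol; they part by 2.7 kcal/mol: outside the margin.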